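Which groups sit on the reacting atoms of `[N-:8]=[N+:2]=[O:3].CC(C)O[CH:6]=[C:7](C)C>>CC(C)O[C@H:6]1[O:3][N:2]=[N:8][C:7]1(C)C`? C6 bears one hydrogen and the isopropoxy oxygen. C7, joined to C6 by the double bond, bears two methyl groups. In the other partner, O3 and N8 are the two ends of a three-atom chain, with N2 between them and a formal negative charge drawn on N8. As drawn, from left to right, this step is a 1,3-dipolar cycloaddition of nitrous oxide to an alkene. What must change is plain from the drawing: O3-C6 forms and N8-C7 forms. C6-C7 drops to a single bond, and O3-N2 drops to a single bond. The product ring, as drawn, has five atoms.

What could be asked of the structures before any calculation? The forecaster reasoned that strong pi bonds and a wide frontier orbital gap should make the chain a reluctant partner. It reasoned that the isopropoxy group should raise the filled orbital of the alkene and bring the barrier below that of the parent case. It expected the two methyl groups and the branched ether to work against the approach. For the whole step, the forecaster argued that two new sigma bonds in place of two pi bonds should release energy. It expected the weak nitrogen-oxygen single bond of the ring to give some of that back. It expected the two oxygens now on C6 to help slightly.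

What follows is electronic energy at ωB97M-V/def2-TZVP on geometries from B3LYP-D3(BJ)/def2-SVP in the gas phase, with each barrier counted from the separated molecules, wherever nothing else is named. How tall is the climb to the saddle point? The calculation gives a 25.6 kcal/mol barrier in electronic energy above the separated molecules at ωB97M-V/def2-TZVP//B3LYP-D3(BJ)/def2-SVP in the gas phase. The blind forecast of 23.0 kcal/mol for the barrier in electronic energy above the separated molecules at ωB97M-V/def2-TZVP//B3LYP-D3(BJ)/def2-SVP in the gas phase came out 2.6 kcal/mol too low.

But is that the barrier, or only one way of counting it? Adding vibration at its zero point yields a 26.6 kcal/mol barrier in electronic energy with zero-point energy above the separated molecules at ωB97M-V/def2-TZVP//B3LYP-D3(BJ)/def2-SVP in the gas phase. The enthalpy of activation is the enthalpy difference between the saddle point and the separated molecules: electronic energy plus zero-point and thermal energy plus the pressure-volume term. Its value is a 25.8 kcal/mol barrier in enthalpy above the separated molecules at ωB97M-V/def2-TZVP//B3LYP-D3(BJ)/def2-SVP in the gas phase. What about free energy? Here the calculation has a 37.6 kcal/mol barrier in free energy (harmonic, 1 atm) above the separated molecules at ωB97M-V/def2-TZVP//B3LYP-D3(BJ)/def2-SVP in the gas phase. A different handling of the low modes brings a 37.9 kcal/mol barrier in free energy (low modes after Grimme, 1 atm) above the separated molecules at ωB97M-V/def2-TZVP//B3LYP-D3(BJ)/def2-SVP in the gas phase. Does the standard state matter? The harmonic count now stands at a 35.7 kcal/mol barrier in free energy (harmonic, 1 M) above the separated molecules at ωB97M-V/def2-TZVP//B3LYP-D3(BJ)/def2-SVP in the gas phase. The low-mode count stands at a 36.0 kcal/mol barrier in free energy (low modes after Grimme, 1 M) above the separated molecules at ωB97M-V/def2-TZVP//B3LYP-D3(BJ)/def2-SVP in the gas phase.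

One question remains on the barrier: what do other levels say of the same structures? Keeping the structures of the saddle point and of the minima on both sides as B3LYP-D3(BJ)/def2-SVP gave them, the barrier in electronic energy above the separated molecules in the gas phase is 19.5 kcal/mol at B3LYP-D3(BJ)/def2-SVP, 22.8 kcal/mol at B3LYP-D3(BJ)/def2-TZVP, 24.1 kcal/mol at M06-2X/6-311+G(d,p), 28.3 kcal/mol at ωB97X-D/def2-TZVP and 25.6 kcal/mol at ωB97M-V/def2-TZVP. Each can be set beside the level of the geometry. To begin with, set against B3LYP-D3(BJ)/def2-SVP, B3LYP-D3(BJ)/def2-TZVP//B3LYP-D3(BJ)/def2-SVP raises the barrier, counted from the separated molecules, by 3.3 kcal/mol; both barriers are in electronic energy in the gas phase. Next, set against B3LYP-D3(BJ)/def2-SVP, M06-2X/6-311+G(d,p)//B3LYP-D3(BJ)/def2-SVP raises the barrier, counted from the separated molecules, by 4.6 kcal/mol; both barriers are in electronic energy in the gas phase. Finally, set against B3LYP-D3(BJ)/def2-SVP, ωB97X-D/def2-TZVP//B3LYP-D3(BJ)/def2-SVP raises the barrier, counted from the separated molecules, by 8.8 kcal/mol; both barriers are in electronic energy in the gas phase.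

Where does the step lead? The path shows a -6.7 kcal/mol reaction energy in electronic energy between the minima at the two ends of the path at B3LYP-D3(BJ)/def2-SVP in the gas phase. Its ends also show a -14.1 kcal/mol reaction energy in electronic energy between the minima at the two ends of the path at ωB97M-V/def2-TZVP//B3LYP-D3(BJ)/def2-SVP in the gas phase. The separated molecules show a -18.3 kcal/mol reaction energy in electronic energy between the separate, relaxed molecules of the two sides at ωB97M-V/def2-TZVP//B3LYP-D3(BJ)/def2-SVP in the gas phase. The blind forecast of -14.0 kcal/mol for the reaction energy in electronic energy between the separate, relaxed molecules of the two sides at ωB97M-V/def2-TZVP//B3LYP-D3(BJ)/def2-SVP in the gas phase came out 4.3 kcal/mol too high.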